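Which bonds have to be made and broken in `FC(F)(F)[C:6]#[CH:2].c1ccc2c(c1)O[B:9]([Cl:1])O2>>FC(F)(F)/[C:6](=[CH:2]/[B:9]1Oc2ccccc2O1)[Cl:1]`?

C2-B9 and C6-Cl1 are the two bonds to make, and B9-Cl1 is the one to break. As drawn, from left to right, this step is a haloboration of an alkyne, boron and the halogen adding to one side over four centres.

Start on the left of the arrow with the alkyne, `[CH:2]#[C:6]C(F)(F)F`, a chain of three carbons. Its triple bond is C2-C6. C2 is the terminal carbon and carries a hydrogen; C6 is the inner alkyne carbon and carries the trifluoromethyl group. The second molecule, `[Cl:1][B:9]1Oc2ccccc2O1`, is chlorocatecholborane, a benzene ring fused to a five-membered ring of boron, two oxygens and two benzene carbons. Its boron atom is B9, and Cl1 is the chlorine bonded to it, outside the ring.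

On the right of the arrow stands a single molecule, `FC(F)(F)/[C:6]([Cl:1])=[CH:2]/[B:9]1Oc2ccccc2O1`, an alkene with the boron ring at one end. At B9, C2 has taken the place of Cl1. Cl1 stands on the carbon bearing the trifluoromethyl group, and B9 on the terminal carbon. C2-C6 is a double bond on this side, where the left side has a triple bond. As drawn, B9 and Cl1 stand on the same side of that double bond, and the trifluoromethyl group stands opposite B9.

The class is one in which two molecules become one; the level is B3LYP-D3(BJ)/def2-SVP in the gas phase, for geometries and harmonic frequencies too; for both reaction energies the reactant side's energy is taken off the product side's: a difference between the separate, relaxed molecules of the two sides; ideal gases, 1 atm for each species, 298.15 K: so the free energies are defined; the entropy term is the step's change of entropy times minus the temperature, and entropy that is lost gives that term a plus sign. The correction of this step is +13.7 kcal/mol: its reaction energy is -27.0 kcal/mol in electronic energy and -13.3 kcal/mol in free energy. +11.3 kcal/mol is the entropy term by itself: two freely moving molecules have become one, which trades translation and rotation for vibration; beside the entropy term stands +2.4 kcal/mol of zero-point energy and thermal enthalpy. Leaving the class aside and counting all 30,148 computed steps in which two molecules become one, none larger than 28 non-hydrogen atoms, the median correction is +18.1 kcal/mol, four in five from +16.0 kcal/mol to +19.8 kcal/mol; where no class is known, the rule by the count of molecules serves: add 18.1 kcal/mol to the electronic reaction energy and keep a margin of 2.1 kcal/mol. The margin is too narrow for some kinds of joining, though, whose correction is only about 15 kcal/mol. For the 87 steps counted in this class alone the correction has a median of +13.9 kcal/mol and spans +12.8 kcal/mol to +15.1 kcal/mol in four cases of five; this step lies inside that range. For a further step of the class: add 13.9 kcal/mol to its electronic reaction energy to obtain the one in free energy; margin 1.2 kcal/mol, and at least four in five of the counted corrections lie that near the median; such a margin covers the correction alone and says nothing of how accurate either reaction energy is. On this step, by the count of molecules alone, -27.0 kcal/mol plus 18.1 kcal/mol gives -8.9 kcal/mol, which lies 4.4 kcal/mol from the computed -13.3 kcal/mol: outside the count's margin of 2.1 kcal/mol. The class's rule yields -27.0 kcal/mol plus 13.9 kcal/mol, that is -13.1 kcal/mol, and leaves 0.2 kcal/mol to the computed -13.3 kcal/mol: inside the class's margin of 1.2 kcal/mol; the nearer estimate is the class's.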